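`C[C:5]([CH3:8])=[C:3](C)[N-:2][N+:9]#[C:4]c1ccncc1`

At one end of this step a pyridine ring sits on the nitrile carbon C4, joined through the ring carbon opposite its nitrogen, and at the other a methyl carbon, C8, sits on the vinyl carbon C5: `C[C:5]([CH3:8])=[C:3](C)[N-:2][N+:9]#[C:4]c1ccncc1>>C[C:5](=[CH2:8])/[C:3](C)=[N:2]\[N:9]=[CH:4]\c1ccncc1`. As drawn, from left to right, this step is a [1,6] shift of hydrogen from a methyl group, cis to the dipole on the far carbon of the vinyl group, to the nitrile carbon of an N-vinyl nitrile imine, giving an azine. This shift is one of two rival steps of this nitrile imine, and this calculation does not show it to beat the other, ring closure to a 4H-pyrazole. The reactant carries a formal negative charge on N2 and a formal positive charge on N9, and N9 is triply bonded to C4. N2 is bonded to C3, which bears a methyl group and a double bond to C5. C5 bears a methyl group of its own beside C8, and H8 is one of the three hydrogens on C8. The product is an uncharged molecule with a methylene end at C8. H8 passes from C8 to C4: the H8-C8 bond breaks and the H8-C4 bond forms. C8-C5 rises to a double bond. C5-C3 drops to a single bond. C3-N2 rises to a double bond. N9-C4 goes from a triple bond to a double bond. The zero of every barrier is the reactant at its lowest located minimum; no structure was relaxed in a solvent model: each such model acts on the gas-phase geometries as they are; one level serves throughout, B3LYP-D3(BJ)/def2-SVP, and the energies are electronic. The barrier of this step is 24.0 kcal/mol in the gas phase, 23.9 kcal/mol in a conductor-like polarizable continuum model of toluene, and the shift is -0.1 kcal/mol. Looking at all 99 counted steps of this class, the median shift of the barrier is -0.3 kcal/mol; eight of ten lie between -0.5 kcal/mol and -0.1 kcal/mol; this step belongs to those counted and lies at the upper edge of that span. Should a further step of the class come up, take 0.3 kcal/mol off the value in the gas phase, and the result estimates that step's barrier in the conductor-like model of toluene, in most cases within 0.2 kcal/mol (so far does the span reach from its median); the margin speaks of the shift alone and leaves open whether the continuum model is right; with 0.2 kcal/mol of margin on 0.3 kcal/mol, eight cases of ten share the sign of the shift, while its size runs from -0.5 kcal/mol to -0.1 kcal/mol: which way is settled, how far is not. For the step at hand, 24.0 kcal/mol less 0.3 kcal/mol gives 23.7 kcal/mol; in the conductor-like model of toluene the calculation finds 23.9 kcal/mol; the two lie 0.2 kcal/mol apart, inside the margin; without the 0.3 kcal/mol of the rule the gap is 0.1 kcal/mol, the smaller of the two: here the 0.3 kcal/mol takes the estimate further off.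

How often such an estimate holds was counted on some computed cases of the class; for further cases it may hold less often.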